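`F/[CH:9]=[CH:5]/[CH:7]=[CH2:2].COC(=O)[C:6](CO)=[CH2:4]`

Two new bonds have to be made, C2-C4 and C9-C6. In the diene `F/[CH:9]=[CH:5]/[CH:7]=[CH2:2]`, C2-C7 and C5-C9 each drop to a single bond, while C7-C5 rises to a double bond. In the alkene `COC(=O)[C:6](CO)=[CH2:4]`, C4-C6 drops to a single bond. C6 bears the ester group and the hydroxymethyl group, and C9 bears the fluorine.

What does the product look like? It is `COC(=O)[C@@:6]1(CO)[CH2:4][CH2:2][CH:7]=[CH:5][C@@H:9]1F`, a cyclohexene in which C6 and C9 are neighbours and both are stereocentres.

What is the shape at the saddle point? The reacting atoms C2, C7, C5, C9, C6 and C4 form a ring of six atoms there, with the diene s-cis and the approach exo. The saddle point and the minima on both sides were optimised at B3LYP-D3(BJ)/def2-SVP in the gas phase; every other level named below is a single point on those structures.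

How high is the barrier, and how does its value depend on the level that is named with it? A convention comes before any value: energies are given in electronic energy at B3LYP-D3(BJ)/def2-SVP in the gas phase, unless something else is named, and a barrier is counted from the separated molecules.

At the level of the geometries the calculation finds a 10.0 kcal/mol barrier in electronic energy above the separated molecules at B3LYP-D3(BJ)/def2-SVP in the gas phase.

What do the other levels give? Going through them by name, the same step has a 19.9 kcal/mol barrier in electronic energy above the separated molecules at B3LYP/6-31G(d)//B3LYP-D3(BJ)/def2-SVP in the gas phase. With the dispersion term in the name there is a 9.5 kcal/mol barrier in electronic energy above the separated molecules at B3LYP-D3(BJ)/6-31G(d)//B3LYP-D3(BJ)/def2-SVP in the gas phase. The next basis set in the series yields a 14.5 kcal/mol barrier in electronic energy above the separated molecules at B3LYP-D3(BJ)/def2-TZVP//B3LYP-D3(BJ)/def2-SVP in the gas phase. Then comes a 13.9 kcal/mol barrier in electronic energy above the separated molecules at M06-2X/6-311+G(d,p)//B3LYP-D3(BJ)/def2-SVP in the gas phase, and finally an 8.6 kcal/mol barrier in electronic energy above the separated molecules at PBE0-D3(BJ)/def2-SVP//B3LYP-D3(BJ)/def2-SVP in the gas phase.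

How does each value stand against that of the geometries' own level? In electronic energy in the gas phase, the change from B3LYP-D3(BJ)/def2-SVP to B3LYP/6-31G(d)//B3LYP-D3(BJ)/def2-SVP raises the barrier, counted from the separated molecules, by 9.9 kcal/mol. In electronic energy in the gas phase, the change from B3LYP-D3(BJ)/def2-SVP to B3LYP-D3(BJ)/6-31G(d)//B3LYP-D3(BJ)/def2-SVP moves the barrier, counted from the separated molecules, by 0.5 kcal/mol, which counts as about the same. In electronic energy in the gas phase, the change from B3LYP-D3(BJ)/def2-SVP to B3LYP-D3(BJ)/def2-TZVP//B3LYP-D3(BJ)/def2-SVP raises the barrier, counted from the separated molecules, by 4.5 kcal/mol. In electronic energy in the gas phase, the change from B3LYP-D3(BJ)/def2-SVP to M06-2X/6-311+G(d,p)//B3LYP-D3(BJ)/def2-SVP raises the barrier, counted from the separated molecules, by 3.9 kcal/mol. In electronic energy in the gas phase, the change from B3LYP-D3(BJ)/def2-SVP to PBE0-D3(BJ)/def2-SVP//B3LYP-D3(BJ)/def2-SVP lowers the barrier, counted from the separated molecules, by 1.4 kcal/mol.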